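`[N-:1]=[N+:3]=[O:9].C/[CH:7]=[CH:6]/C1OCCO1>>C[C@@H:7]1[N:1]=[N:3][O:9][C@H:6]1C1OCCO1`

`[N-:1]=[N+:3]=[O:9].C/[CH:7]=[CH:6]/CC#N>>C[C@H:7]1[N:1]=[N:3][O:9][C@@H:6]1CC#N`

Each of the two reactions drawn here, read from left to right, is a 1,3-dipolar cycloaddition of nitrous oxide to an alkene.

Nitrous oxide is the partner in both the 1,3-dioxolan-2-yl member and the cyanomethyl member: a chain of three atoms, N1, N3 and O9, drawn with the positive charge on the middle atom N3 and the negative charge on N1. The other partner in each member is a trans alkene with its double bond between C6 and C7 and a methyl group on C7. The bond work is also shared. Two bonds form, O9-C6 and N1-C7, tying the oxygen end of the nitrous oxide to C6 and its nitrogen end to C7. C6-C7 drops to a single bond, and O9-N3 drops to a single bond. No atom is lost. The one change sits on C6, an atom that gains a bond. In the 1,3-dioxolan-2-yl member, C6 carries a saturated five-membered ring with two oxygens, joined through the carbon between those oxygens. In the cyanomethyl member, C6 carries a methylene group bearing a cyano group. Each product is a five-membered ring of O9, N3, N1, C7 and C6, with a nitrogen-nitrogen double bond, the methyl group on C7 and the member's own group on C6.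

The level and the medium stay the same throughout: B3LYP-D3(BJ)/def2-SVP, in the gas phase; gaps of 1.0 kcal/mol or less are left uncalled; each structure is optimised at B3LYP-D3(BJ)/def2-SVP, and the harmonic frequencies are computed on it at the same level; for either member a barrier is the height above the separated molecules; the free energies are for 298.15 K, each molecule taken as an ideal gas at 1 atm; two freely moving molecules have become one body at the saddle point, which trades translation and rotation for vibration, and the free energy counts this trade where the electronic energy does not.

In electronic energy, the 1,3-dioxolan-2-yl member has a barrier of 23.4 kcal/mol and the cyanomethyl member one of 24.8 kcal/mol; the 1,3-dioxolan-2-yl member's is the lower by 1.4 kcal/mol.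

In free energy one finds a barrier of 35.2 kcal/mol for the 1,3-dioxolan-2-yl member and of 36.5 kcal/mol for the cyanomethyl member; between the two lies a gap of 1.3 kcal/mol, the 1,3-dioxolan-2-yl member being the lower.

With the change of the kind of energy the 1,3-dioxolan-2-yl member's barrier moves by +11.8 kcal/mol and the cyanomethyl member's by +11.7 kcal/mol; with its sign, as the cyanomethyl member's barrier less the 1,3-dioxolan-2-yl member's, the gap reads +1.4 kcal/mol and then +1.3 kcal/mol: a move of 0.1 kcal/mol.

For the 214 pairs counted in this class, which 201 reactions make up, 12.1 kcal/mol is the median size of a barrier's move and 0.3 kcal/mol that of a gap's; eight of ten gaps move by 0.7 kcal/mol or less; the order that is called in electronic energy, in 120 pairs, stands in free energy in 103, is turned round in none and is too close to call in 17; this pair is one of those counted.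

If a further pair of this class is in question, take the gap in electronic energy as the estimate of the gap in free energy, usually to within 0.7 kcal/mol; against a gap's 0.3 kcal/mol, a barrier's own median move is 12.1 kcal/mol: twice as much or more; none of these numbers says how accurate the harmonic treatment is.

Here the gap moves by 0.1 kcal/mol, which is within the allowance of 0.7 kcal/mol; the 1,3-dioxolan-2-yl member has the lower barrier in electronic energy and in free energy alike: the order holds.

How often such an estimate holds was counted on some computed cases of the class; for further cases it may hold less often.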